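`O=C(C(F)(F)F)/[CH:3]=[S+:9]/[O-:1].FC(F)C[C:7]#[CH:5]`

One reacting carbon, C3, carries a hydrogen and a carbonyl group, and that carbonyl group in turn carries a trifluoromethyl group. C3 is double-bonded to S9, which bears a formal positive charge, and S9 holds O1, which bears a formal negative charge. In the other molecule, C5 is the alkyne end with its hydrogen, and C7 carries a methylene group that leads on to a difluoromethyl end. The step as drawn is `O=C(C(F)(F)F)/[CH:3]=[S+:9]/[O-:1].FC(F)C[C:7]#[CH:5]>>O=C(C(F)(F)F)[C@H:3]1[S:9][O:1][C:7](CC(F)F)=[CH:5]1`.

The step drawn here, read from left to right, is a 1,3-dipolar cycloaddition of a sulfine (a thiocarbonyl oxide) to an alkyne. This sulfine has two forms, and this step starts from the one with the larger group on carbon across from the oxygen; its barrier and reaction energy count from that form alone.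

Two bonds form, C3-C5 and O1-C7, and the product holds a ring of five atoms: C3, S9, O1, C7 and C5. C3-S9 drops to a single bond. C5-C7, drawn as a triple bond in the alkyne, stands as a double bond in the ring. How high is the saddle point between these structures?

An answer needs a convention, and here the level is ωB97M-V/def2-TZVP//B3LYP-D3(BJ)/def2-SVP in the gas phase, the energies are given in electronic energy and a barrier is counted from the separated molecules, unless something else is named. The climb to the saddle point comes to a barrier of 20.3 kcal/mol at ωB97M-V/def2-TZVP//B3LYP-D3(BJ)/def2-SVP in the gas phase, in electronic energy, above the separated molecules.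

From where else can that climb be counted? The two partners also form a complex, a minimum at the reactant end of the path. The same saddle point then carries a barrier of 25.4 kcal/mol at ωB97M-V/def2-TZVP//B3LYP-D3(BJ)/def2-SVP in the gas phase, in electronic energy, above the complex of the two partners. The geometries have a level of their own, and the distance between the two zeros can be read there too. Counted from the complex of the two partners the barrier in electronic energy at B3LYP-D3(BJ)/def2-SVP in the gas phase is 8.6 kcal/mol higher than counted from the separated molecules. The depth of the complex is no sharp number here: in a double-zeta basis close partners borrow each other's basis functions, and that lowers both the complex and the transition state by a few kcal/mol against the separated molecules.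

What does each level of theory give on one set of structures? On the geometries optimised at B3LYP-D3(BJ)/def2-SVP, the saddle point's and those of the minima on both sides, the barrier in electronic energy above the separated molecules in the gas phase comes to 8.6 kcal/mol at B3LYP-D3(BJ)/def2-SVP, 14.2 kcal/mol at M06-2X/6-311+G(d,p), 16.2 kcal/mol at PBE0-D3(BJ)/def2-TZVP, 16.5 kcal/mol at ωB97X-D/6-311+G(d,p) and 20.3 kcal/mol at ωB97M-V/def2-TZVP.

How far does each of these levels stand from the one that made the geometries? In the first comparison, from B3LYP-D3(BJ)/def2-SVP to M06-2X/6-311+G(d,p)//B3LYP-D3(BJ)/def2-SVP the barrier, counted from the separated molecules, rises by 5.6 kcal/mol; both barriers are in electronic energy in the gas phase. In the second, from B3LYP-D3(BJ)/def2-SVP to PBE0-D3(BJ)/def2-TZVP//B3LYP-D3(BJ)/def2-SVP the barrier, counted from the separated molecules, rises by 7.6 kcal/mol; both barriers are in electronic energy in the gas phase. In the third, from B3LYP-D3(BJ)/def2-SVP to ωB97X-D/6-311+G(d,p)//B3LYP-D3(BJ)/def2-SVP the barrier, counted from the separated molecules, rises by 7.9 kcal/mol; both barriers are in electronic energy in the gas phase.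

Where does the step lead?

The calculation gives a -48.6 kcal/mol reaction energy at ωB97M-V/def2-TZVP//B3LYP-D3(BJ)/def2-SVP in the gas phase, in electronic energy, between the minima at the two ends of the path. The step also shows a -55.7 kcal/mol reaction energy at B3LYP-D3(BJ)/def2-SVP in the gas phase, in electronic energy, between the minima at the two ends of the path.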